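The bonds to make and break can be read from `C/[C:9](=[CH:4]/[CH:2]=[N:6]/CC#N)[O:7][SiH:1](C)C>>C[C:9](/[CH:4]=[CH:2]\[N:6](CC#N)[SiH:1](C)C)=[O:7]`: N6-Si1 forms and O7-Si1 breaks. As drawn, from left to right, this step is a 1,5-shift of a silyl group from oxygen to nitrogen.

On the left stands one open-chain molecule, and I read it the way I read any substrate on a page, group by group. Si1 is bonded to O7 and also carries one hydrogen and two methyl groups. O7 is bonded to C9, which carries a methyl group and is double-bonded to C4. C4 carries one hydrogen and is joined by a single bond to C2. C2 also carries one hydrogen and is double-bonded to N6. N6 carries a cyanomethyl group, a methylene with a cyano group on its end, and has no bond to silicon on this side of the arrow. As drawn, O7 and C2 stand on the same side of the C4-C9 double bond. The atoms O7, C9, C4, C2 and N6 make a chain of five, with the silyl group on the oxygen end and a bare imine nitrogen on the other.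

Beyond the two silicon bonds, four bonds of that chain change. C4-C9 drops to a single bond and C2-C4 rises to a double bond. N6-C2 drops to a single bond and C9-O7 rises to a double bond. The two methyl groups and the hydrogen on silicon, the methyl group on C9 and the cyanomethyl group are the same on both sides of the arrow.

New in the product is a ketone at C9 and a nitrogen N6 with three single bonds, to C2, to the methylene and to Si1. C9 and N6 stand on the same side of the new C2-C4 double bond.

In this class one molecule passes through the saddle point; level, geometries and harmonic frequencies: B3LYP-D3(BJ)/def2-SVP, gas phase; both barriers count from the reactant at its lowest located minimum. Zero-point energy is what a molecule's vibrations keep at absolute zero; a barrier takes in its change from starting point to saddle point. A correction of +0.5 kcal/mol leads from 3.6 kcal/mol in electronic energy to 4.1 kcal/mol with zero-point energy. In the 46 reactions counted for this class the median correction is +0.5 kcal/mol, four in five from +0.3 kcal/mol to +0.9 kcal/mol. A margin of 0.4 kcal/mol around the electronic barrier plus 0.5 kcal/mol took in at least four in five of these reactions: keep it for a further reaction. 3.6 kcal/mol plus 0.5 kcal/mol makes 4.1 kcal/mol; computed: 4.1 kcal/mol; the gap, 0.0 kcal/mol, lies inside the margin.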